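I start with the groups around the reacting atoms in `CN(C)C(=O)[C:2]1=[C:1](C)[N:9](C)[C:5](=[O:6])[C:10]1=[O:3]>>CN(C)C(=O)[C:2](/[C:1](C)=[N:9]/C)=[C:10]=[O:3].[C-:5]#[O+:6]`. The reactant holds a five-membered ring. Its atoms run C2, C1, N9, C5, C10 and back to C2. C1 carries a methyl group. N9 carries a methyl group too. C2 carries the dimethylamide group. C5 bears O6 as a carbonyl oxygen. C10 bears O3 the same way. That puts two carbonyl carbons side by side, C5 and C10.

Now the changes. Two bonds break, N9-C5 and C5-C10. C5 leaves with O6, and C5-O6 rises to a triple bond. In the open chain, N9-C1 rises to a double bond, C10-C2 rises to a double bond, and C2-C1 drops to a single bond. That much I can fix from the drawing.

The step drawn here, read from left to right, is a loss of carbon monoxide from a pyrrole-2,3-dione to an imidoylketene.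

I take up the forecaster's reasoning next. The forecaster reasoned that a bond between two adjacent carbonyl carbons would be weak. It reasoned that C5-C10 should therefore stretch first and N9-C5 should lengthen only after that. The forecaster concluded that such marked asynchrony would give one saddle with two recognisable stages. The forecaster expected a late transition state with the second bond already quite long. It reasoned that two broken bonds and a departing small molecule would push the saddle towards the separated ketene and carbon monoxide. The forecaster expected a barrier near the middle of the range for ring fragmentations that release carbon monoxide. It thought a push from the amide nitrogen would moderate that somewhat.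

Now I go to the calculation. Unless something else is named, an energy here is an electronic energy at B3LYP-D3(BJ)/def2-SVP in the gas phase, and a barrier is counted from the minimum at the reactant end of the path. Bond orders are Wiberg bond orders in the IAO basis.

I look at C5 and its neighbours N9 and C10. 1% into the stretch of the path in which the bonds change, the electronic energy at B3LYP-D3(BJ)/def2-SVP in the gas phase stands at 9.1 kcal/mol above the minimum at the reactant end of the path; N9-C5 is 1.41 Å long (bond order 1.07), C5-C10 is 1.71 Å long (0.79).

Where does the transition state lie? The transition state comes at 61% of the stretch of the path in which the bonds change. The blind forecast that the transition state would be late holds: judged by how far the bond changes have come at the transition state, 77% on average (under 40% early, over 60% late), the transition state is late; the per cent of the stretch says where it lies on the way, which is another measure.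

Where along the stretch does each bond at C5 reach the middle of its change? N9-C5 reaches half of its change at 40% of the stretch of the path in which the bonds change, and C5-C10 reaches half of its change at 40% of that stretch. As to the sequence at C5, the blind forecast that C5-C10 would change before N9-C5 along the path stays open: the calculation does not settle it. The forecast that the path would run in two stages does not hold: the path has a single stage.

How high is the barrier? The calculation gives a barrier in electronic energy above the minimum at the reactant end of the path at ωB97M-V/def2-TZVP//B3LYP-D3(BJ)/def2-SVP in the gas phase that comes to 46.9 kcal/mol. Next to it stands a barrier in electronic energy above the minimum at the reactant end of the path at B3LYP-D3(BJ)/def2-SVP in the gas phase that comes to 49.9 kcal/mol. The blind forecast of 36.0 kcal/mol for the barrier in electronic energy above the minimum at the reactant end of the path at B3LYP-D3(BJ)/def2-SVP in the gas phase was 13.9 kcal/mol too low.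

Past the saddle, I look again at N9-C5 and C5-C10. 76% into the stretch of the path in which the bonds change, the electronic energy at B3LYP-D3(BJ)/def2-SVP in the gas phase stands at 48.9 kcal/mol above the minimum at the reactant end of the path; N9-C5 is 2.29 Å long (bond order 0.20), C5-C10 is 2.58 Å long (0.08). At 76% of that stretch the path is not yet at its end: the energy there lies 7.8 kcal/mol above the minimum at the product end of the path. The calculation finds a 41.1 kcal/mol reaction energy in electronic energy between the minima at the two ends of the path at B3LYP-D3(BJ)/def2-SVP in the gas phase. This step's reaction energy is better taken from ωB97M-V/def2-TZVP, which on the same geometries gives +32.8 kcal/mol.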